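The forecaster's first thought on seeing the structures was that the two partners should join in a single ring-closing event, with both new bonds made at once. Before I retell the rest, the cast, for my own later reference: partner A is `C=C[C:2]#[N+:8][O-:5]`, which bears C2, O5 and N8, and partner B is `CC[C:6]#[C:9]C(=O)OC`, which bears C6 and C9. The full labelled step is `C=C[C:2]#[N+:8][O-:5].CC[C:6]#[C:9]C(=O)OC>>C=C[c:2]1[n:8][o:5][c:6](CC)[c:9]1C(=O)OC`. Reading the drawing only: C2 carries a vinyl group, C6 carries an ethyl group, and C9 carries the methyl ester group. C2-C9 forms and O5-C6 forms, and the product `C=C[c:2]1[n:8][o:5][c:6](CC)[c:9]1C(=O)OC` has a five-membered ring made of C2, N8, O5, C6 and C9.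

Now the reasoning toward the guesses. The forecaster reasoned that no bond is cut outright, so the cost should come from bending both partners and from reorganising the electrons. It thought that the ester group would pull density away from the triple bond and leave C6 as the end that the oxygen of the other partner would seek. The forecaster argued that the carbon end of the three-atom unit carries the greater frontier weight, so the carbon-carbon contact should be tighter at the saddle point than the carbon-oxygen contact. The ethyl group was thought to weigh a little on the approach at C6, and the vinyl group was expected to temper the reactivity a little. The forecaster judged that a great release of energy on making the ring, a receptive alkyne and an easily bent partner should put the saddle point near the reactant side. Since the complex of the two molecules would have some stabilisation to give back, the forecaster expected that to be added to the climb.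

On to the calculation, geometry to begin with. The reacting atoms form a ring of five atoms at the transition state, and the optimised saddle point has a single imaginary frequency of 384i cm-1. The carbon-carbon contact comes out as C2-C9 at 2.29 Å at the transition state. The forecast of 2.20 Å for C2-C9 is 0.09 Å shorter than the calculated value and counts as a hit. For the contact to oxygen, the optimised structure has O5-C6 at 2.27 Å. On that second distance, the forecast of 2.42 Å for O5-C6 is 0.15 Å longer than the calculated value and counts as a hit. For scale, the ring when finished shows C2-C9 at 1.44 Å at the product end of the path and O5-C6 at 1.34 Å.

How far have the bonds come? A note on definitions before any such figure: by bond order is meant the Wiberg bond order in the IAO basis, by charge the IAO charge, at B3LYP-D3(BJ)/def2-SVP. With that settled, the bond order of C2-C9 at the transition state, 0.23, and that of O5-C6, 0.20, are about the same. Counted against the product, C2-C9 has covered 20% of the way to its product bond order at the transition state, and O5-C6 has covered 17% of the way to its product bond order. The bonds already present in the partners stand as C2-N8 with a bond order of 2.10, N8-O5 with a bond order of 1.41 and C9-C6 with a bond order of 2.47. The computed path adds a synchronicity of 0.93 at the transition state, and along the path the bonds change in one stage. As to where the saddle point lies on the path, the blind forecast that the transition state would be early holds: the saddle point is early.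

Charge flow between the partners is worth a line: partner A has given up 0.03 e of charge at the transition state. On the orbital side, the gap from the HOMO of partner A to the LUMO of partner B at B3LYP-D3(BJ)/def2-SVP, 5.7 eV, and the gap from the HOMO of partner B to the LUMO of partner A at B3LYP-D3(BJ)/def2-SVP, 5.8 eV, are about the same.

Now the energies. The convention for my notes: barriers are counted from the complex of the two partners; unless something else is named they are given in electronic energy, in the gas phase, at ωB97M-V/def2-TZVP//B3LYP-D3(BJ)/def2-SVP. The two ends of the path are separated by a -82.7 kcal/mol reaction energy in electronic energy between the minima at the two ends of the path at ωB97M-V/def2-TZVP//B3LYP-D3(BJ)/def2-SVP in the gas phase. For the cost of bending that the opening reasoning dwelt on, the electronic distortion energy of partner A at B3LYP-D3(BJ)/def2-SVP in the gas phase, 16.2 kcal/mol, is larger than that of partner B, 9.4 kcal/mol. The functionals can be set side by side: on the geometries optimised at B3LYP-D3(BJ)/def2-SVP, the saddle point's and those of the minima on both sides, the barrier in electronic energy above the complex of the two partners in the gas phase comes to 17.7 kcal/mol at B3LYP-D3(BJ)/def2-SVP, 15.9 kcal/mol at B3LYP-D3(BJ)/6-31G(d), 18.6 kcal/mol at B3LYP-D3(BJ)/def2-TZVP, 18.1 kcal/mol at PBE0-D3(BJ)/def2-TZVP and 19.0 kcal/mol at ωB97M-V/def2-TZVP. The blind forecast of 14.5 kcal/mol for the barrier in electronic energy above the complex of the two partners at ωB97M-V/def2-TZVP//B3LYP-D3(BJ)/def2-SVP in the gas phase lies 4.5 kcal/mol under the calculated value.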